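Faced with `C/[N:6]=[CH:4]/[C:1](C1OCCO1)=[N+:8]=[N-:5]>>C[n:6]1[cH:4][c:1](C2OCCO2)[n:8][n:5]1`, the forecaster thought of a conjugated chain that closes into a ring. The step drawn here, read from left to right, is a ring closure of an alpha-diazoimine to a 1,2,3-triazole.

The drawing can be read atom by atom. C1 carries the diazo group, with N8 as its central nitrogen and N5 as its terminal one; N8 bears a formal positive charge and N5 a formal negative one. C1 also bears the dioxolane ring and is joined to C4. C4 keeps its hydrogen and is double-bonded to N6, which carries the methyl group. The chain thus runs N5, N8, C1, C4, N6, and the one bond drawn as new is N6-N5, which joins its two ends. The drawing leaves N8 and N5 joined. In the product `Cn1cc(C2OCCO2)nn1`, the methyl group stands on a nitrogen of a five-membered ring, the dioxolane ring stays on a carbon of that ring, and no formal charges remain.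

The forecaster reasoned that the closure would be a pericyclic electrocyclization of a dipolar system. It argued that the pi electrons would simply reorganize around the new sigma bond. The forecaster judged the cost of this reorganization to be modest. It assumed that the open chain would already resemble the product in its geometry. The product ring should provide a large driving force. The forecaster concluded that a strongly downhill closure from such a start should have an early transition state. The forecaster expected the new bond to be still long at that point. It guessed one figure for that length and one for the barrier.

Now to the computed path. For all that comes next, unless something else is named, an energy here is an electronic energy at ωB97M-V/def2-TZVP on geometries from B3LYP-D3(BJ)/def2-SVP in the gas phase, and a barrier is counted from the minimum at the reactant end of the path. By bond order is meant the Wiberg bond order in the IAO basis, by charge the IAO charge, at B3LYP-D3(BJ)/def2-SVP. On the route from chain to ring, the path has a single stage, and the saddle point on it has a single imaginary frequency of 189i cm-1. For the height of that saddle point, the calculation returns a 10.1 kcal/mol barrier in electronic energy above the minimum at the reactant end of the path at ωB97M-V/def2-TZVP//B3LYP-D3(BJ)/def2-SVP in the gas phase. The blind forecast of 12.0 kcal/mol for the barrier in electronic energy above the minimum at the reactant end of the path at ωB97M-V/def2-TZVP//B3LYP-D3(BJ)/def2-SVP in the gas phase lies 1.9 kcal/mol over the calculated value and counts as a hit. The other energy to state for the step is a reaction energy in electronic energy between the minima at the two ends of the path at ωB97M-V/def2-TZVP//B3LYP-D3(BJ)/def2-SVP in the gas phase that comes to -26.6 kcal/mol.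

The geometry comes next. The finished ring has N6-N5 measuring 1.34 Å at the product end of the path. The optimised saddle point has N6-N5 measuring 2.27 Å at the transition state. The forecast of 2.10 Å for N6-N5 is 0.17 Å shorter than the calculated value.

The two atoms of the new bond can also be followed by their charges. The open chain has a charge of -0.30 e on N6 at the reactant end of the path and a charge of -0.06 e on N5. The saddle point has a charge of -0.26 e on N6 at the transition state and a charge of -0.03 e on N5.

How far has the electronic reorganization come at that point? The new bond stands at an N6-N5 bond order of 0.31. Along the chain stand a C4-C1 bond order of 1.18, an N6-C4 bond order of 1.74 and an N8-N5 bond order of 2.24. N6-N5 has made 21% of its change in bond order. On the place of the saddle point along the path, the blind forecast that the transition state would be early holds: the saddle point is early.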